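`COc1ccccc1[C:8]([CH2:2][O:5][CH:6]=[CH2:4])=[CH2:3]`

The bond C4-C3 has to form and the bond O5-C2 has to break, as `COc1ccccc1[C:8]([CH2:2][O:5][CH:6]=[CH2:4])=[CH2:3]>>COc1ccccc1[C:8](=[CH2:2])[CH2:3][CH2:4][CH:6]=[O:5]` draws it. Read the labels with care in the reactant, `COc1ccccc1[C:8]([CH2:2][O:5][CH:6]=[CH2:4])=[CH2:3]`. C2 is bonded to O5 and to C8; O5 is bonded to C6; C6 is double-bonded to C4; C8 is double-bonded to C3 and also carries the benzene ring with its methoxy group. The drawing demands more than the two named bonds. C6-O5 rises to a double bond, C2-C8 rises to a double bond, C4-C6 drops to a single bond and C8-C3 drops to a single bond. What comes out is `C=C(CCC=O)c1ccccc1OC`.

The atoms C2, O5, C6, C4, C3 and C8 make up the ring of six atoms at the transition state. Yet two end structures say nothing about how that ring is arranged at the saddle point. Two paths were computed, and they make and break the very same bonds, so the fork lies in their names: boat and chair. At the boat saddle point the six atoms lie roughly as in the boat form of cyclohexane; at the chair saddle point they lie roughly as in its chair form.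

What, then, has to be known? How far has each bond moved at each saddle point? How high is each barrier from the common zero? What, if anything, separates the two transition states? Each of these needs a number behind it, and the terms have to be fixed before any number can mean something. For the changes in bonding, the bond orders are of Wiberg's kind, in the IAO basis and the charges are IAO charges, at B3LYP-D3(BJ)/def2-SVP.

Take the boat path. How far has the breaking bond travelled at its saddle point? O5-C2 has covered 56% of the way to its product bond order at the boat transition state. Does the forming bond keep pace with it? At the boat transition state, O5-C2 is further along than C4-C3. Energies need their terms as well: energies are given in electronic energy at ωB97M-V/def2-TZVP//B3LYP-D3(BJ)/def2-SVP in the gas phase and a barrier is counted from the reactant at its lowest located minimum, unless something else is named. The boat path has a barrier of 30.0 kcal/mol in electronic energy above the reactant at its lowest located minimum at B3LYP-D3(BJ)/def2-SVP in the gas phase on the boat path.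

The same questions now go to the chair path, and its answers have to stand on their own. How far has the breaking bond travelled here? O5-C2 has covered 51% of the way to its product bond order at the chair transition state. And the forming bond? At the chair transition state, O5-C2 is further along than C4-C3. The chair path has a barrier of 26.9 kcal/mol in electronic energy above the reactant at its lowest located minimum at B3LYP-D3(BJ)/def2-SVP in the gas phase on the chair path.

With both paths traced from one zero, they can be set against each other. On that comparison, the chair path is favoured over the boat path, of the paths computed. Going from the boat path to the chair path lowers the barrier in electronic energy above the reactant at its lowest located minimum at ωB97M-V/def2-TZVP//B3LYP-D3(BJ)/def2-SVP in the gas phase by 4.0 kcal/mol, from 35.7 kcal/mol to 31.7 kcal/mol.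

A gap invites the next question: where do the two transition states part company, and where do they stay alike? Several candidates can be checked at once: the two paths are about the same in the share of its change in bond order that C4-C3 has made, the charge on O5, the charge on C2 and the charge on C3, all at the transition state. Position along the path is another candidate, and in the calculation the transition state is central in both paths. One atom is still to be inspected, the carbon that receives the new bond to C3. The optimised saddle points have C4 with a charge of -0.34 e at the boat transition state and C4 with a charge of -0.32 e at the chair transition state.

One check is left, at the far end of both paths. Do the two routes to `C=C(CCC=O)c1ccccc1OC` end at different energies? In the calculation, the reaction energy in electronic energy between the reactant and the product, each at its lowest located minimum at ωB97M-V/def2-TZVP//B3LYP-D3(BJ)/def2-SVP in the gas phase on the boat path, -17.6 kcal/mol, and that on the chair path, -17.6 kcal/mol, are about the same.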